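The groups on and next to the reacting atoms can be read from the labelled reaction: `Fc1cc(F)cc([C:3]([CH:8]=[C:9]=[O:7])=[O:10])c1.C[C:6]#[C:5]C>>C[c:6]1[o:10][c:3](-c2cc(F)cc(F)c2)[cH:8][c:9](=[O:7])[c:5]1C`. In `Fc1cc(F)cc([C:3]([CH:8]=[C:9]=[O:7])=[O:10])c1` the ketene unit runs O7, C9, C8: C9 is double-bonded to both O7 and C8, and C8 carries one hydrogen and is joined to C3. C3 is a carbonyl carbon, double-bonded to O10, and it also carries an aryl group, a phenyl ring with fluorine on both carbons meta to the point of attachment. No fluorine stands on a reacting atom, and the aryl ring is joined to the reacting atoms at C3 alone. The alkyne `C[C:6]#[C:5]C` has a triple bond between C6 and C5, and each of these two carbons bears one methyl group and nothing else. Both ends of the alkyne carry the same group; the labels tell them apart by the atom each one meets, C6 meeting O10 and C5 meeting C9. The product `C[c:6]1[o:10][c:3](-c2cc(F)cc(F)c2)[cH:8][c:9](=[O:7])[c:5]1C` is a six-membered ring holding one oxygen.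

The step drawn here, read from left to right, is a [4+2] cycloaddition of an alpha-oxoketene with an alkyne to a 4H-pyran-4-one.

Two bonds form in this step, and they tie both ends of the alkyne to the oxoketene: O10-C6 forms at the carbonyl oxygen, and C9-C5 forms at the ketene carbon that holds O7. Going round the product ring from O10, the atoms are C6, C5, C9, C8 and C3, and then O10 again. Of these six ring atoms, O10, C3, C8 and C9 come from the oxoketene, while C5 and C6 come from the alkyne. Inside the oxoketene the drawn bonds shift: O10-C3 drops to a single bond, C3-C8 rises to a double bond, and C8-C9 drops to a single bond. In the alkyne, C6-C5 drops to a double bond. O7-C9 is drawn double on both sides of the reaction. No bond is drawn as breaking, and no atom leaves. In the product C6 and C5 still bear their methyl groups, C3 still bears the aryl group, C8 still bears its hydrogen, and O7 stands outside the ring on C9.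

How far a bond has come means the share that it has made of its change in Wiberg bond order between the path's two ends; energies are electronic, at B3LYP-D3(BJ)/def2-SVP, in the gas phase, counted from the complex of the two partners. This step's barrier is 19.6 kcal/mol and its reaction energy -54.5 kcal/mol. At the saddle point O10-C6 measures 2.40 Å (bond order 0.10) and C9-C5 measures 1.87 Å (bond order 0.47). There the two forming bonds have come 27% of their way on the mean; in its class, 102 steps computed alike, the median is 24% and eight of ten lie between 15% and 27%: this step lies at the upper edge of that span, within a point of its end. Of these steps the half with a reaction energy of -58.8 kcal/mol or under has its saddle points at a median of 21%, the other half at 26%: in this class the bonds have come less far at the saddle points of the more downhill steps; this step is of the less downhill half. Three classes computed alike, in the order of their median reaction energies, each with that median and with the median of how far the bonds have come at its saddle points: this step's class, 102 steps: -58.8 kcal/mol, 24%; a [2+2] cycloaddition of two ketenes to a cyclobutane-1,3-dione, 68 steps: -27.8 kcal/mol, 39%; a retro-hetero-Diels-Alder loss of carbon dioxide from a 3,6-dihydro-2-pyranone to a diene, 482 steps: -0.4 kcal/mol, 53%. Over the steps of this step's class the bond in O10-C6's place is the further along at the saddle point in 0 of every 100, the one in C9-C5's place in 81; in 19 the two are level or no call can be made; in this step C9-C5 is the further along. On a next step of this step's class allow for 9 points to either side of the class's median: eight of ten or more of its steps lie within that; less far the more downhill that next step is.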